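`O=C[C:5](=[CH2:2])[CH2:8][S:1][C:9]#[N:4]>>O=C[C:5]([CH2:2][N:4]=[C:9]=[S:1])=[CH2:8]`

`C[Si](C)(C)C[C:5](=[CH2:2])[CH2:8][S:1][C:9]#[N:4]>>C[Si](C)(C)C[C:5]([CH2:2][N:4]=[C:9]=[S:1])=[CH2:8]`

One class holds both reactions shown: taken from left to right as drawn, either one is a [3,3]-sigmatropic rearrangement of an allylic cyanate or thiocyanate to an isocyanate or isothiocyanate.

The formyl member and the (trimethylsilyl)methyl member share one working part. On the left-hand side of each stands an allylic thiocyanate: C5 carries the terminal methylene C2 through a double bond and another methylene, C8, through a single bond; C8 holds the sulfur S1, S1 holds the cyano carbon C9, and C9 is triple-bonded to the nitrogen N4. On the right-hand side of each stands an allylic isothiocyanate. It has the new bond N4-C2, and S1-C8 is gone. C9-S1 rises to a double bond, and N4-C9 goes from triple to double. C8-C5 rises to a double bond, and C5-C2 drops to a single bond.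

One group separates the two members. On both sides of the arrow, C5 bears a formyl group in the formyl member and a (trimethylsilyl)methyl group in the (trimethylsilyl)methyl member. The formyl group is attached through its carbonyl carbon, the other group through its methylene carbon, with silicon on that methylene. The changed group therefore stands directly on C5, an atom whose bonds change, and next to C2 and C8, the carbons of N4-C2 and S1-C8.

Right-hand side less left-hand side, taken between the reactant and the product, each at its lowest located minimum: that is either member's reaction energy; neither the kind of energy nor the medium changes: each number is an electronic reaction energy in the gas phase; two reaction energies within 1.0 kcal/mol of each other are too close to call; otherwise the more negative one is named as the lower; at neither level is a structure relaxed again: reactants and products stand as optimised at B3LYP-D3(BJ)/def2-SVP.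

The formyl member's reaction energy at M06-2X/def2-TZVP amounts to -3.5 kcal/mol, the (trimethylsilyl)methyl member's to -6.3 kcal/mol; the (trimethylsilyl)methyl member's reaction energy is the lower of the two, by 2.8 kcal/mol.

For the reaction energy at ωB97M-V/def2-TZVP the calculation returns -1.9 kcal/mol for the formyl member and -4.3 kcal/mol for the (trimethylsilyl)methyl member: a difference of 2.4 kcal/mol, and the (trimethylsilyl)methyl member lies lower.

Subtracting the formyl member's reaction energy from the (trimethylsilyl)methyl member's gives the energy of a formal exchange: the (trimethylsilyl)methyl member's reaction forwards, the formyl member's backwards.

Putting ωB97M-V/def2-TZVP in place of M06-2X/def2-TZVP shifts the formyl member's reaction energy by +1.6 kcal/mol and the (trimethylsilyl)methyl member's by +2.0 kcal/mol; that takes the difference from -2.8 kcal/mol to -2.4 kcal/mol: a change of 0.4 kcal/mol.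

The count for this class covers 206 pairs built from 148 reactions: by size, reaction energies shift by 1.7 kcal/mol in the median and differences change by 0.4 kcal/mol; eight in ten differences change by no more than 0.7 kcal/mol; of 148 pairs with a lower member at M06-2X/def2-TZVP, that member is still the lower at ωB97M-V/def2-TZVP in 142, the other one in none, and the call is too close in 6; this pair was itself counted.

For a pair of the class that was not counted, estimate the difference at ωB97M-V/def2-TZVP by the one at M06-2X/def2-TZVP; eight times out of ten the two lie within 0.7 kcal/mol; of the 148 ranked pairs the ranking survives in 142; the 0.4 kcal/mol of a difference compares with 1.7 kcal/mol for a reaction energy on its own: at least double; the 0.7 kcal/mol reflects how the differences scatter, not how accurate either level is.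

The rule, applied to this pair, misses by 0.4 kcal/mol, within the 0.7 kcal/mol allowed; the ranking is the same both times: the (trimethylsilyl)methyl member lies lower at M06-2X/def2-TZVP and at ωB97M-V/def2-TZVP.

How often such an estimate holds was counted on some computed cases of the class; for further cases it may hold less often.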